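As drawn, the reactant `O=[N+]([O-])/[CH:9]=[CH:2]/[CH2:3][SiH3:5]` carries a nitro group on C9 and a silyl group on C3, and the silicon of that group, Si5, holds hydrogens beside its bond to carbon. C9 bears the nitrogen of the nitro group and a hydrogen, and a double bond joins it to C2. C2 bears a hydrogen and connects that double bond to C3, a methylene carbon whose remaining bond goes to Si5. The nitro group and C3 stand trans across the double bond. The nitrogen carries a formal positive charge and one of its oxygens a formal negative charge, and the molecule as a whole is neutral. The carbon chain runs C9, C2, C3, with the nitro group at one end and the silyl group at the other, and the molecule contains no ring.

In this step, Si5-C3 breaks and Si5-C9 forms, and the silyl group passes from the methylene end of the chain to the carbon that holds the nitro group. Within the chain, C3-C2 rises to a double bond and C2-C9 drops to a single bond.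

In the product `[CH2:3]=[CH:2][C@H:9]([SiH3:5])[N+](=O)[O-]`, C9 is a saturated carbon with four different substituents: the nitro group, the silyl group, a hydrogen and a vinyl group made up of C2 and C3. C9 is therefore a stereocentre, drawn here in one configuration. C3 is now the terminal methylene of the vinyl group. The nitro group stays on C9, and the silyl group keeps its hydrogens. Reactant and product are isomers, with the same atoms in a new connection.

33 reactions that we have computed ourselves make up a card of this reaction's class: each, as drawn, a 1,3-silyl shift of an allylsilane, each with a path that joins its two ends; all of them start from an (E)- or (Z)-3-substituted allylsilane with three hydrogens on silicon, an (E)-3-substituted allyldimethylsilane, or an (E)-crotylsilane with two hydrogens and an aryl or tert-butyl group on silicon; the card was counted without this reaction, of which the same holds. A barrier counts from the minimum at the reactant end of the path; all energies are electronic, at ωB97M-V/def2-TZVP//B3LYP-D3(BJ)/def2-SVP in the gas phase. The card's median barrier, 47.1 kcal/mol, serves as the estimate for this reaction; eight of ten of the card's barriers lie between 45.4 kcal/mol and 49.9 kcal/mol. The card's test on itself: each member is left out in turn and given the median of the others; the mean absolute error is 1.8 kcal/mol, and 76% of the estimates lie within two kcal/mol. Computed for this reaction itself, the barrier is 43.5 kcal/mol. That lies under the lower end of the span of the card's middle eight tenths. The estimate missed by 3.6 kcal/mol, too high; that is larger than the card's mean error of 1.8 kcal/mol. At the saddle point, Si5-C9 measures 2.29 Å to 2.40 Å in eight of ten of the card's reactions; the estimate, their median, is 2.36 Å, the calculated length 2.36 Å, 0.00 Å apart; Si5-C3 measures 2.33 Å to 2.49 Å in eight of ten of the card's reactions; the estimate, their median, is 2.37 Å, the calculated length 2.44 Å, 0.07 Å apart. As judged by how far its bonds have changed, the saddle point is central.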